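To the forecaster, the step from `[H]/[N:9]=[C:4](/[O:7]C)[C:8](C)=[C:3]=[NH:5]` to `[H]/[N:5]=[C:3](\[O:7]C)[C:8](C)=[C:4]=[NH:9]` was a shift of the methoxy group along a chain of three carbon atoms. The drawn structures show what has to happen. O7 is bonded to C4 in the reactant and to C3 in the product, and both carbon atoms are joined to C8, which carries a methyl group. O7-C3 forms and C4-O7 breaks. The reacting atoms O7, C4, C8 and C3 make up a ring of four atoms at the transition state.

The forecaster mistook reactant and product for the same molecule with the labels exchanged, though they are geometric isomers, with the imidate C=N bond E in the reactant and Z in the product. On that premise, the saddle point should lie at the midpoint of the path, and the two carbon-oxygen distances would be equal there. The forecaster pictured O7 bridging C4 and C3 while using a lone pair for a partial bond to C3. Both partial bonds were expected to be stretched beyond a normal single bond. As to cost, the forecaster argued that a four-centre shift of an alkoxy group is inherently expensive. It reasoned that the cumulated unit at C3 would have to bend to accept the incoming oxygen. Some relief was expected from the lone pairs of the migrating oxygen and from the two nitrogen atoms, which could take up charge. The forecaster judged that this relief would be outweighed by the loss of partial double-bond stabilisation, so that the barrier should be high.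

The geometry comes next. The breaking bond starts from a C4-O7 distance of 1.35 Å at the reactant end of the path, and the optimised saddle point has a C4-O7 distance of 1.70 Å at the transition state. For this bond, the forecast of 1.95 Å for C4-O7 is 0.25 Å longer than the calculated value. The new bond shows an O7-C3 distance of 1.56 Å, on its way to an O7-C3 distance of 1.37 Å at the product end of the path. The blind forecast of 1.95 Å for O7-C3 at the transition state is 0.39 Å longer than the calculated value. The saddle point carries a single imaginary frequency of 348i cm-1; in that motion C4-O7 makes up 75% of the stretching of the two forming and breaking bonds in the imaginary mode.

How far has the bonding changed at this point? Here the charges are IAO charges and the bond orders are of Wiberg's kind, in the IAO basis, at B3LYP-D3(BJ)/def2-SVP. The two bonds to oxygen have a bond order of 0.70 for O7-C3 at the transition state and a bond order of 0.53 for C4-O7. Along the carbon chain the analysis finds a bond order of 1.22 for C8-C3 and a bond order of 1.30 for C4-C8. In terms of progress, O7-C3 has covered 67% of the way to its product bond order, and C4-O7 has covered 50% of the way to its product bond order. Over both bonds, the two forming and breaking bonds have made 59% of their change in bond order on average, and along the path the bonds change in one stage. On the position of the saddle point, the blind forecast that the transition state would be central holds: the transition state is central.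

What remains is the height of the climb. For what follows, energies are given in electronic energy at ωB97M-V/def2-TZVP//B3LYP-D3(BJ)/def2-SVP in the gas phase, unless something else is named, and a barrier is counted from the minimum at the reactant end of the path. The two ends of the path are separated by a 2.1 kcal/mol reaction energy in electronic energy between the minima at the two ends of the path at ωB97M-V/def2-TZVP//B3LYP-D3(BJ)/def2-SVP in the gas phase. Two other functionals on the same geometries yield a barrier of 39.3 kcal/mol in electronic energy above the minimum at the reactant end of the path at B3LYP-D3(BJ)/def2-SVP in the gas phase and a barrier of 42.2 kcal/mol in electronic energy above the minimum at the reactant end of the path at M06-2X/def2-TZVP//B3LYP-D3(BJ)/def2-SVP in the gas phase. The reference calculation arrives at a barrier of 40.1 kcal/mol in electronic energy above the minimum at the reactant end of the path at ωB97M-V/def2-TZVP//B3LYP-D3(BJ)/def2-SVP in the gas phase. Against that value, the blind forecast of 38.0 kcal/mol for the barrier in electronic energy above the minimum at the reactant end of the path at ωB97M-V/def2-TZVP//B3LYP-D3(BJ)/def2-SVP in the gas phase lies 2.1 kcal/mol under the calculated value.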